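Problem. A diamine that carries both of its nitrogens on one carbon falls apart into an imine and a secondary amine: `C[NH:4][C:5](C)(C)[NH:2][CH2:3]C>>C[C:5](C)=[NH:2].C[NH:4][CH2:3]C`. How high is the barrier of this step, and what is its reaction energy? What follows is electronic energy at B3LYP-D3/TZVP in the gas phase wherever nothing else is named, with each barrier counted from the reactant as the data set optimised it on its own. The energies are the RGD1 data set's own, at B3LYP-D3/TZVP; the set assigned the saddle point to this reaction with a trained classifier and reports no path followed from it at a DFT level; bond orders and charges are ours, at B3LYP-D3(BJ)/def2-SVP on the data set's geometries.

Solution. Read the reactant `C[NH:4][C:5](C)(C)[NH:2][CH2:3]C` as drawn. The carbon C5 holds two methyl groups and two nitrogens, N2 and N4. N2 bears the ethyl group through its methylene carbon C3, and N4 bears a methyl group. In the products, `C[C:5](C)=[NH:2]` keeps C5 and N2, now drawn with a double bond between them, and N2 has no ethyl group. The amine `C[NH:4][CH2:3]C` keeps N4 with its methyl group and has the ethyl group as well. So the ethyl group changes nitrogen. C3-N4 forms. C3-N2 breaks. C5-N4 breaks. C5-N2 rises to a double bond. No hydrogen changes its place.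

What kind of transition state does this call for? The four atoms C3, N2, C5 and N4 are the only ones involved, and they close a ring of four atoms at the saddle point, with C3 held between the two nitrogens.

How tightly is C3 held there? The calculation gives a C3-N4 distance of 2.11 Å at the transition state and a C3-N2 distance of 2.35 Å. And the bond that has to let the amine go? For it the calculation gives a C5-N4 distance of 1.54 Å.

How far has each bond changed in this picture? On what the words mean: the bond orders are of Wiberg's kind, in the IAO basis and the charges are IAO charges, at B3LYP-D3(BJ)/def2-SVP on the data set's geometries. For the ethyl carbon the calculation finds that C3-N2 has made 58% of its change in bond order at the transition state, and C3-N4 has made 42% of its change in bond order. For the link between C5 and the departing nitrogen, C5-N4 has made 13% of its change in bond order. On the two breaking bonds, C3-N2 is further along than C5-N4 at the transition state. Has the imine double bond appeared? The calculation gives a C5-N2 bond order of 1.13 at the transition state. Over the whole set, the three forming and breaking bonds have made 38% of their change in bond order on average, and the transition state is early.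

Where does the charge sit while C3 hangs between two nitrogens? The calculation puts a charge of -0.66 e on N2 at the transition state and a charge of -0.26 e on N4.

How high is the climb to a saddle point of this kind? The calculation gives an 83.1 kcal/mol barrier in electronic energy at B3LYP-D3/TZVP in the gas phase (above the reactant as the data set optimised it on its own). What does the exchange of bonds cost between the two sides? The calculation gives a reaction energy in electronic energy at B3LYP-D3/TZVP in the gas phase (between the molecules of the two sides, each as the data set optimised it on its own) that comes to 8.0 kcal/mol. And the back reaction, imine plus amine to the diamine? For that the calculation gives a 75.1 kcal/mol reverse barrier in electronic energy at B3LYP-D3/TZVP in the gas phase (above the separate products, each as the data set optimised it on its own).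

In short: a barrier of 83.1 kcal/mol in electronic energy at B3LYP-D3/TZVP in the gas phase (above the reactant as the data set optimised it on its own); a reaction energy of 8.0 kcal/mol in electronic energy at B3LYP-D3/TZVP in the gas phase (between the molecules of the two sides, each as the data set optimised it on its own).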